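One aldehyde in, three fragments out: that is what the forecaster thought on seeing `O=CC1CC1` beside `C1=CC1`, `[H][H]` and `[C-]#[O+]`. I write the reaction out with labels so that I keep my bearings: `C1[CH2:3][CH:5]1[CH:1]=[O:8]>>C1[CH:3]=[CH:5]1.[H][H].[O+:8]#[C-:1]`.

I read the drawn structures. C1 is the formyl carbon and carries H1 and O8. C5 is the ring carbon that bears the formyl group. C3 is its neighbour in the three-membered ring and carries H3. C1-C5 breaks. C1-H1 breaks. C3-H3 breaks. H1-H3 forms. That is the list of work to be done.

Now the forecaster's argument. The forecaster reasoned that strong bonds from carbon to hydrogen and a carbon-carbon bond would all have to be loosened at once. It reasoned, mistakenly, that only the new dihydrogen bond and the triple bond of carbon monoxide would pay anything back, when in fact the new C3-C5 π bond does so too. The forecaster thought that a double bond inside a three-membered ring would make the products costly, so that the step should run strongly uphill. From this it expected a very high barrier. An uphill step of this kind should, in the forecaster's view, have a transition state that looks like the products. The forecaster pictured the departing carbon pulled away from the ring, so C1-C5 should be strongly stretched. It expected C1-H1 to be stretched as well, with H1 expected to sit close to H3.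

I turn to the calculation, geometry first. I start at the link between the ring and the formyl group. The optimised structures have C1-C5 at 1.48 Å at the reactant end of the path and C1-C5 at 2.05 Å at the transition state. On this distance, the forecast of 2.15 Å for C1-C5 was 0.10 Å too long, which counts as a hit.

Next the formyl hydrogen. Here I find C1-H1 at 1.13 Å at the reactant end of the path and C1-H1 at 1.85 Å at the transition state. The forecast of 1.55 Å for C1-H1 was 0.30 Å too short.

The other two bonds complete the picture. The saddle point shows C3-H3 at 1.68 Å and H1-H3 at 0.86 Å. For reference, free dihydrogen appears as H1-H3 at 0.76 Å at the product end of the path. Five of the six named atoms form a ring at the saddle point, and O8 stands outside it.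

How far has each bond come? I need a convention for that: the bond orders are of Wiberg's kind, in the IAO basis and the charges are IAO charges, at B3LYP-D3(BJ)/def2-SVP. Then C1-H1 stands at 79% of its change in bond order at the transition state, and C1-C5 stands at 63% of its change in bond order. For the other pair, C3-H3 stands at 75% of its change in bond order, and H1-H3 stands at 70% of its change in bond order. As a whole, the four forming and breaking bonds have made 72% of their change in bond order on average. As to where the saddle point lies on the path, the blind forecast that the transition state would be late holds: the transition state is late.

I check the motion over the top. The structure has a single imaginary frequency of 780i cm-1. Within that mode, of the stretching of the four forming and breaking bonds in the imaginary mode, C3-H3 makes up 50%, and of the stretching of the four forming and breaking bonds in the imaginary mode, C1-H1 makes up 33%. As for the course of the path, the path runs in one stage.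

Only the energies remain. The convention comes before any of them: unless something else is named, an energy here is an electronic energy at ωB97M-V/def2-TZVP on geometries from B3LYP-D3(BJ)/def2-SVP in the gas phase, and a barrier is counted from the minimum at the reactant end of the path. From end to end the calculation finds a reaction energy in electronic energy between the minima at the two ends of the path at ωB97M-V/def2-TZVP//B3LYP-D3(BJ)/def2-SVP in the gas phase that comes to 66.0 kcal/mol. The climb itself comes out as a 95.7 kcal/mol barrier in electronic energy above the minimum at the reactant end of the path at ωB97M-V/def2-TZVP//B3LYP-D3(BJ)/def2-SVP in the gas phase. Against that height, the blind forecast of 92.0 kcal/mol for the barrier in electronic energy above the minimum at the reactant end of the path at ωB97M-V/def2-TZVP//B3LYP-D3(BJ)/def2-SVP in the gas phase was 3.7 kcal/mol too low.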